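On `c1ccc([C:1]#[N+:4][N-:2][C:7](c2ccco2)=[O:8])cc1>>c1ccc(-[c:1]2[o:8][c:7](-c3ccco3)[n:2][n:4]2)cc1`, one bond has to be made, C1-O8, and three have to change order: N2-C7, C1-N4 and C7-O8. The step drawn here, read from left to right, is a ring closure of an N-acyl nitrile imine to a 1,3,4-oxadiazole.

The reactant is `c1ccc([C:1]#[N+:4][N-:2][C:7](c2ccco2)=[O:8])cc1`. I read it as an open chain of five atoms: C1, N4, N2, C7, O8, in that order. C1 carries the phenyl ring and is drawn with a triple bond to N4. N4 has the formal plus charge and N2, right next to it, the formal minus charge; N2 has no hydrogen on it. A single bond joins N2 to C7, the carbonyl carbon. C7 also carries the furan ring, attached through the ring carbon next to the furan oxygen. O8 is the carbonyl oxygen, bonded to C7 alone. So the two ends of the chain are C1 and O8, and these are the atoms that get joined.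

Now the changes as drawn. C1-O8 forms. N2-C7 rises to a double bond. C7-O8 drops to a single bond. C1-N4 goes from the triple bond of the reactant to a double bond in a Kekulé drawing of the product. N4 and N2 stay joined to each other, and the formal charges are gone. No hydrogen moves and nothing leaves, so the two structures are isomers.

The product, `c1ccc(-[c:1]2[n:4][n:2][c:7](-c3ccco3)[o:8]2)cc1`, has one new ring, five-membered, with O8 between C1 and C7 and the two nitrogens side by side across from it; C1 now bears the phenyl ring, O8 and N4, and C7 bears the furan ring, O8 and N2.

Counted from the reactant at its lowest located minimum: electronic energies, gas phase, geometries from B3LYP-D3(BJ)/def2-SVP throughout. This step's barrier reads 8.1 kcal/mol at B3LYP/def2-SVP and 7.0 kcal/mol at B3LYP-D3(BJ)/def2-SVP, a move by -1.1 kcal/mol. Over 44 steps of the class, computed alike, that change has a median of -1.2 kcal/mol; its middle eight tenths run from -1.3 kcal/mol to -0.9 kcal/mol: this step lies inside that span. For a next step of this class computed alike: add the class's median to the barrier at B3LYP/def2-SVP and allow for 0.3 kcal/mol: so near the sum came to the barrier at B3LYP-D3(BJ)/def2-SVP in eight of ten or more of these steps. For this step too the sum came within the allowance: 6.9 kcal/mol, 0.1 kcal/mol from its barrier at B3LYP-D3(BJ)/def2-SVP.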